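The forecaster thought at once of a ring closure in a single move, and it reasoned that the three-atom unit would add across the double bond of the alkene. Let us put the structures on the board before we go on with that. We have `C[C:4]#[N+:7][O-:6]` and `[CH2:5]=[C:3](C)C`, and they end as `C[C:4]1=[N:7][O:6][C:3](C)(C)[CH2:5]1`, a ring of five atoms as drawn. For our names, partner A is `C[C:4]#[N+:7][O-:6]`, which bears C4, O6 and N7, and partner B is `[CH2:5]=[C:3](C)C`, which bears C3 and C5. Two new bonds are needed: C4-C5 forms, and O6-C3 forms. C5 is the methylene end of the alkene, and C3 is the carbon that carries two methyl groups.

Now the rest of the reasoning. The forecaster argued that the methylene end would pair with the carbon terminus of the three-atom unit, and it reasoned that the oxygen terminus would be left to the doubly methylated carbon. It expected the carbon-carbon contact to be the shorter of the two at the saddle point. The forecaster reasoned that the two methyl groups would get in the way of the approaching oxygen, and it thought that they would also support positive character on their carbon. The carbon-oxygen contact should therefore stay the longer one, in the forecaster's view. For the barrier, the forecaster judged that a simple alkene with a methyl-bearing partner would give a middling height. The forecaster assumed a strong release of energy, since two single bonds and a ring would be made, and it concluded that the saddle point would come early with both new bonds still long.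

We turn to the optimised saddle point, where the reacting atoms form a ring of five, and we take the carbon-carbon contact to begin with. The geometry shows a C4-C5 distance of 2.21 Å at the transition state, against a C4-C5 distance of 1.51 Å at the product end of the path. On that contact, the blind forecast of 2.20 Å for C4-C5 at the transition state was 0.01 Å too short, which counts as a hit. For the oxygen end we find an O6-C3 distance of 2.42 Å, and the ring ends with an O6-C3 distance of 1.47 Å at the product end of the path. The blind forecast of 2.50 Å for O6-C3 at the transition state was 0.08 Å too long, which counts as a hit.

Next we ask how high the saddle point stands. A word on conventions is due here: what follows is electronic energy at ωB97M-V/def2-TZVP on geometries from B3LYP-D3(BJ)/def2-SVP in the gas phase wherever nothing else is named, with each barrier counted from the separated molecules. In the calculation the two molecules meet a barrier of 13.8 kcal/mol in electronic energy above the separated molecules at ωB97M-V/def2-TZVP//B3LYP-D3(BJ)/def2-SVP in the gas phase. As to the height, the blind forecast of 13.0 kcal/mol for the barrier in electronic energy above the separated molecules at ωB97M-V/def2-TZVP//B3LYP-D3(BJ)/def2-SVP in the gas phase was 0.8 kcal/mol too low, which counts as a hit. The other side of the path is given by a reaction energy in electronic energy between the separate, relaxed molecules of the two sides at ωB97M-V/def2-TZVP//B3LYP-D3(BJ)/def2-SVP in the gas phase that comes to -51.0 kcal/mol.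

What remains is where along the path the saddle point lies, and for that we look at the bond orders; by bond order is meant the Wiberg bond order in the IAO basis, by charge the IAO charge, at B3LYP-D3(BJ)/def2-SVP. For the carbon-carbon bond, C4-C5 has covered 29% of the way to its product bond order at the transition state. For the carbon-oxygen bond, O6-C3 has covered 20% of the way to its product bond order. Over the pair, on average the two forming bonds stand at 25% of their change in bond order. Concerning its position, the blind forecast that the transition state would be early holds: this is an early transition state.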